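The formyl member: `CC(C)/[CH:2]=[S+:1]/[O-:6].C[C:3](C)=[CH:5]C=O>>CC(C)[C@@H:2]1[S:1][O:6][C@@H:5](C=O)[C:3]1(C)C`. The trifluoromethyl member: `CC(C)/[CH:2]=[S+:1]/[O-:6].C[C:3](C)=[CH:5]C(F)(F)F>>CC(C)[C@H:2]1[S:1][O:6][C@H:5](C(F)(F)F)[C:3]1(C)C`. Taken from left to right as drawn, the one reaction is a 1,3-dipolar cycloaddition of a sulfine (a thiocarbonyl oxide) to an alkene and so is the other.

One swap between the two drawings: the formyl group on C5 of the formyl member is a trifluoromethyl group in the trifluoromethyl member. Left-hand side, both members: two separate molecules. One is the sulfine, with an isopropyl group and a hydrogen on C2, a double bond C2-S1, and O6 on S1; S1 is drawn with a plus charge and O6 with a minus charge. The other is the alkene, with two methyl groups on C3, a double bond C3-C5, and a hydrogen and the varied group on C5. Right-hand side, both members: one neutral molecule, a ring of five atoms running C2, S1, O6, C5, C3 and back to C2. New on the right are two bonds, each joining the sulfine part to the alkene part: C2-C3 forms and O6-C5 forms. Gone are the two double bonds: C2-S1 drops to a single bond, and C3-C5 drops to a single bond. The drawn charges on S1 and O6 are gone as well. The varied group sits directly on C5, an atom whose bonds change: on the left as a substituent of the alkene carbon, on the right as a substituent of the ring carbon that carries the new O6-C5 bond.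

The level B3LYP-D3(BJ)/def2-SVP and the gas phase are common to the four reaction energies; neither kind of energy has structures of its own: structures and harmonic frequencies are those of B3LYP-D3(BJ)/def2-SVP; a difference of 1.0 kcal/mol or less is too close to call; above that, the lower reaction energy is the more negative or less positive one; both reaction energies are defined alike: the difference between the separate, relaxed molecules of the two sides, with the left-hand side subtracted; free energy is meant at 298.15 K, with each molecule as an ideal gas at 1 atm; a product that is one molecule has less free motion than the two reactants had, and only the free energy counts that loss of entropy. The formyl member has a reaction energy of -35.6 kcal/mol in electronic energy, the trifluoromethyl member one of -39.7 kcal/mol; the two differ by 4.1 kcal/mol, with the trifluoromethyl member the lower. Taken in free energy, the reaction energy is -16.4 kcal/mol in the formyl member's case and -19.1 kcal/mol in the trifluoromethyl member's: the trifluoromethyl member is lower in reaction energy by 2.7 kcal/mol. The trifluoromethyl member's reaction energy less the formyl member's equals the energy of an exchange on paper, in which the trifluoromethyl member's reaction runs forwards and the formyl member's backwards. As the kind of energy changes, the formyl member's reaction energy shifts by +19.2 kcal/mol, the trifluoromethyl member's by +20.6 kcal/mol: the difference goes from -4.1 kcal/mol to -2.7 kcal/mol, a change of 1.4 kcal/mol. The count for this class covers 480 pairs built from 376 reactions: one reaction energy shifts by 18.6 kcal/mol and a pair's difference by 0.5 kcal/mol (median sizes); in eight pairs out of ten the difference changes by 1.0 kcal/mol at most; a lower member is named in electronic energy in 374 pairs; in free energy that member stays lower in 337, gives way in none, and the call is too close in 37; that count includes this pair. For a pair of the class that was not counted, estimate the difference in free energy by the one in electronic energy; eight times out of ten the two lie within 1.0 kcal/mol; in 337 of the 374 ranked pairs the lower member stays the same; single reaction energies are shifted at least twice as much, 18.6 kcal/mol against 0.5 kcal/mol in the median; agreement between the two settings is counted; the accuracy of the harmonic treatment is a separate matter. Carried over unchanged, this pair's difference would be off by 1.4 kcal/mol, outside the 1.0 kcal/mol allowed; and the trifluoromethyl member keeps the lower reaction energy from electronic energy to free energy.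

How often such an estimate holds was counted on some computed cases of the class; for further cases it may hold less often.

Oxidised sulfur needs a larger basis than def2-SVP. B3LYP-D3(BJ)/def2-SVP puts the electronic reaction energies too low: on the same geometries ωB97M-V/def2-TZVP gives -29.3 kcal/mol for the formyl member and -30.6 kcal/mol for the trifluoromethyl member. In free energy, by the same corrections as above, they become -10.1 kcal/mol for the formyl member and -10.0 kcal/mol for the trifluoromethyl member, so there the two reaction energies are too close to rank.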